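`C[N+:3](=[CH2:8])[C-:6](C#N)[C:9](C1CC1)=[O:5]>>C[N:3]1[CH2:8][O:5][C:9](C2CC2)=[C:6]1C#N`

`C[N+:3](=[CH2:8])[C-:6](C#N)[CH:9]=[O:5]>>C[N:3]1[CH2:8][O:5][CH:9]=[C:6]1C#N`

One class holds both reactions shown: taken from left to right as drawn, either one is a ring closure of an acyl azomethine ylide to a 4-oxazoline.

One change separates the two structures: C9 carries a cyclopropyl ring in the cyclopropyl member and a hydrogen atom in the hydrogen member. Left-hand side, for each member: an open chain with two formal charges. N3 is positive and double-bonded to the methylene carbon C8; C6 is negative and bonded to N3, the cyano group and the carbonyl carbon C9, whose oxygen is O5. Right-hand side, for each member: a neutral five-membered ring made of N3, C8, O5, C9 and C6. The bond changes are the same in both members. C8-O5 forms and closes the ring; it is the one new bond on the right-hand side. N3-C8 drops to a single bond. C9-O5 drops to a single bond, so the carbonyl group is gone and O5 now links C9 to C8. C6-C9 rises to a double bond. The changed group sits directly on C9, an atom whose bonds change, on both sides: on the left-hand side on the carbonyl carbon, on the right-hand side on a ring carbon double-bonded to C6 and singly bonded to O5.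

Both reaction energies are defined alike: the difference between the reactant and the product, each at its lowest located minimum, with the left-hand side subtracted; lower means further towards the negative; at 1.0 kcal/mol or less apart, two reaction energies are too close to call; neither the level nor the medium changes: each number is a reaction energy at B3LYP-D3(BJ)/def2-SVP in the gas phase; neither kind of energy has structures of its own: structures and harmonic frequencies are those of B3LYP-D3(BJ)/def2-SVP; free energy is meant at 298.15 K, with each molecule as an ideal gas at 1 atm.

In electronic energy the cyclopropyl member shows a reaction energy of -1.5 kcal/mol, the hydrogen member one of -0.3 kcal/mol; the two differ by 1.2 kcal/mol, with the cyclopropyl member the lower.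

The reaction energies in free energy are 0.0 kcal/mol (the cyclopropyl member) and 1.2 kcal/mol (the hydrogen member); the difference comes to 1.2 kcal/mol, and the lower value belongs to the cyclopropyl member.

The hydrogen member's reaction energy less the cyclopropyl member's equals the energy of an exchange on paper, in which the hydrogen member's reaction runs forwards and the cyclopropyl member's backwards.

The cyclopropyl member's reaction energy shifts by +1.5 kcal/mol between electronic energy and free energy; the hydrogen member's shifts by +1.5 kcal/mol; the difference is +1.2 kcal/mol both times: unchanged to the tenth.

For 30 counted pairs from 33 reactions of the class, the median shift of a reaction energy is 1.3 kcal/mol in size, the median change of a difference 0.2 kcal/mol; eight in ten differences change by 0.6 kcal/mol or less; of 23 pairs with a lower member in electronic energy, that member is still the lower in free energy in 22, the other one in none, and the call is too close in 1; this pair is one of the pairs counted for the class.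

If a further pair from the class is to be judged, the difference in electronic energy is kept as the estimate in free energy, with 0.6 kcal/mol either way covering eight cases out of ten; in 22 of the 23 ranked pairs the lower member stays the same; single reaction energies are shifted at least twice as much, 1.3 kcal/mol against 0.2 kcal/mol in the median; agreement between the two settings is counted; the accuracy of the harmonic treatment is a separate matter.

The rule holds exactly here: the difference is the same to the tenth at both settings; in electronic energy as in free energy, the lower reaction energy belongs to the cyclopropyl member.

How often such an estimate holds was counted on some computed cases of the class; for further cases it may hold less often.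

With the geometries unchanged, a better level, ωB97M-V/def2-TZVP, gives electronic reaction energies of -7.9 kcal/mol for the cyclopropyl member and -7.3 kcal/mol for the hydrogen member. In free energy that makes -5.8 kcal/mol for the hydrogen member, which is downhill, not uphill.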